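How high is the barrier of this step, and what does "the barrier" mean when one saddle point can carry several numbers?

Let us begin with the drawing: `C/[C:1]([CH3:4])=[CH:5]/[C:8](C)=[N:2]/c1ccc(C#N)cc1>>C[C:1](=[CH2:4])/[CH:5]=[C:8](/C)[NH:2]c1ccc(C#N)cc1`. In the reactant, C1 carries one plain methyl group and also C4, a second methyl group that holds H4. C5 bears a single hydrogen and joins C1 to C8. C8 carries a methyl group of its own and is double bonded to N2. N2 carries a phenyl ring with a cyano group at the position opposite.

Reading across the arrow, H4-N2 forms and H4-C4 breaks. C4-C1 rises to a double bond, C5-C8 rises to a double bond, C1-C5 drops to a single bond and C8-N2 drops to a single bond.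

As drawn, from left to right, this step is a [1,5] sigmatropic shift of hydrogen from a methyl group, cis to the imine carbon and facing the lone pair of nitrogen, to the nitrogen of a 1-azadiene, giving a dienamine.

The forecaster expected the transfer to need a tight geometry along the chain, and that this would make the climb costly. The forecaster thought that nitrogen as the receiving end would ease the climb somewhat, because its lone pair should make the transfer partly proton-like. The forecaster expected the product to pay for giving up a trisubstituted double bond and a conjugated imine. It reasoned that conjugation of the nitrogen lone pair would recover much of that loss. It concluded that the product would lie above the reactant.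

Now to the height of the climb. For what follows, energies are given in electronic energy at ωB97M-V/def2-TZVP//B3LYP-D3(BJ)/def2-SVP in the gas phase and a barrier is counted from the reactant at its lowest located minimum, unless something else is named. The calculation gives a barrier that comes to 29.4 kcal/mol in electronic energy above the reactant at its lowest located minimum at ωB97M-V/def2-TZVP//B3LYP-D3(BJ)/def2-SVP in the gas phase. The blind forecast of 33.0 kcal/mol for the barrier in electronic energy above the reactant at its lowest located minimum at ωB97M-V/def2-TZVP//B3LYP-D3(BJ)/def2-SVP in the gas phase proved 3.6 kcal/mol too high.

That figure is the bare electronic energy. Zero-point energy is the vibrational energy a molecule keeps even in its lowest state. With that term included, the step shows a barrier that comes to 26.7 kcal/mol in electronic energy with zero-point energy above the reactant at its lowest located minimum at ωB97M-V/def2-TZVP//B3LYP-D3(BJ)/def2-SVP in the gas phase. Enthalpy brings a barrier that comes to 26.0 kcal/mol in enthalpy above the reactant at its lowest located minimum at ωB97M-V/def2-TZVP//B3LYP-D3(BJ)/def2-SVP in the gas phase. Free energy brings a barrier that comes to 28.1 kcal/mol in free energy (harmonic, 1 atm) above the reactant at its lowest located minimum at ωB97M-V/def2-TZVP//B3LYP-D3(BJ)/def2-SVP in the gas phase. The treatment of the low modes and the other standard state enter in a barrier that comes to 27.5 kcal/mol in free energy (low modes after Grimme, 1 M) above the reactant at its lowest located minimum at ωB97M-V/def2-TZVP//B3LYP-D3(BJ)/def2-SVP in the gas phase.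

Now keep the geometries and vary the method. Level after level on the same structures (the saddle point and the minima on both sides, from B3LYP-D3(BJ)/def2-SVP), the barrier in electronic energy above the reactant at its lowest located minimum in the gas phase reads 24.9 kcal/mol at B3LYP-D3(BJ)/def2-SVP, 28.3 kcal/mol at M06-2X/6-311+G(d,p), 30.3 kcal/mol at M06-2X/6-31G(d), 28.5 kcal/mol at ωB97X-D/def2-TZVP and 29.4 kcal/mol at ωB97M-V/def2-TZVP.

A solvent model comes last. Going from the gas phase to the SMD (solvation model based on density) continuum model of acetonitrile at B3LYP-D3(BJ)/def2-SVP, in electronic energy, moves the barrier, counted from the reactant at its lowest located minimum, by 0.2 kcal/mol: the two values count as about the same.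

That leaves the place where the step leads. The step ends with a 5.3 kcal/mol reaction energy in electronic energy between the minima at the two ends of the path at ωB97M-V/def2-TZVP//B3LYP-D3(BJ)/def2-SVP in the gas phase. The blind forecast of 4.0 kcal/mol for the reaction energy in electronic energy between the reactant and the product, each at its lowest located minimum at ωB97M-V/def2-TZVP//B3LYP-D3(BJ)/def2-SVP in the gas phase proved 1.3 kcal/mol too low, which counts as a hit.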